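`C1CO[B:7]([CH2:3][CH:8]=[CH2:9])O1.C1COC([CH:2]=[O:5])O1`

Look at three bonds, C9-C2, B7-O5 and C3-B7, as you read the step: `C1CO[B:7]([CH2:3][CH:8]=[CH2:9])O1.C1COC([CH:2]=[O:5])O1>>C1COC([C@@H:2]([CH2:9][CH:8]=[CH2:3])[O:5][B:7]2OCCO2)O1`. The step drawn here, read from left to right, is an allylboration of an aldehyde. What do you have on the left? The boron compound is `[CH2:9]=[CH:8][CH2:3][B:7]1OCCO1`, a boronic ester: B7 stands in a five-membered ring with two oxygens and two methylene carbons, and its third bond goes to C3, a methylene carbon. C3 is joined to C8, and C8 carries one hydrogen and a double bond to C9, the methylene end of the allyl group. The partner is `[O:5]=[CH:2]C1OCCO1`, an aldehyde: C2 is double-bonded to O5, carries one hydrogen, and is joined to a carbon of another five-membered ring, made of three carbons and two oxygens. That ring carbon stands between the two ring oxygens. And on the right? You have one molecule, `[CH2:3]=[CH:8][CH2:9][C@@H:2]([O:5][B:7]1OCCO1)C1OCCO1`. Which bonds are new? C9-C2 forms and B7-O5 forms. Which bond is gone? C3-B7 breaks. What of the multiple bonds? O5-C2 drops to a single bond, C9-C8 drops to a single bond, and C8-C3 rises to a double bond. C3 is now the methylene end of the allyl group, and C9 is a methylene carbon joined to C2. What stands at C2 in the product? You find a hydrogen, O5, C9 and the ring carbon between the two oxygens, and the drawing gives C2 one defined configuration. B7 carries three oxygens: O5 and the two of its ring. The two levels differ in how the energy is computed, not in the structures: the geometries are those of B3LYP-D3(BJ)/def2-SVP; each reaction energy is taken between the separate, relaxed molecules of the two sides; the energies are electronic, in the gas phase. For this step the calculation gives a reaction energy of -50.6 kcal/mol at B3LYP-D3(BJ)/def2-SVP and of -43.8 kcal/mol at B3LYP-D3(BJ)/def2-TZVP: a shift of +6.8 kcal/mol. Among the 98 steps counted for this class, the median shift is +6.1 kcal/mol, with eight of ten between +5.1 kcal/mol and +6.9 kcal/mol; among those counted, this step lies inside that span. For a further step of this class, the class's rule gives that step's reaction energy at B3LYP-D3(BJ)/def2-TZVP as the one at B3LYP-D3(BJ)/def2-SVP plus 6.1 kcal/mol, with a margin of 1.0 kcal/mol, that span's farthest reach from its median; such a margin covers the move from one level to the other and says nothing of the error left at the second. For this step the rule yields -50.6 kcal/mol plus 6.1 kcal/mol, that is -44.5 kcal/mol, where B3LYP-D3(BJ)/def2-TZVP gives -43.8 kcal/mol; the two values lie 0.7 kcal/mol apart, inside the margin.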